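Put yourself where the forecaster stood, with only this on the board: `[C@@H]12[C@](C(CC[C@@]1(C)[C@H](C/C=C1/C(OC[C@@H]1Oc1c3c(cccn3)c(Cl)c[c:4]1[Cl:3])=O)C(CC2)=C)=O)(C)COC(=O)C.[n-:7]1cccc1>>c12ncccc1c(c[c:4](c2O[C@H]1COC(=O)/C1=C/C[C@H]1[C@@]2(CCC([C@@](COC(=O)C)([C@H]2CCC1=C)C)=O)C)-[n:7]1cccc1)Cl.[Cl-:3]`. On that first look the forecaster judged the ring to be only moderately activated because it bore no strongly withdrawing group. The drawing shows an attack of an anionic nucleophile at a halogen-bearing aromatic carbon. Read off the drawing, N7 of the pyrrolide bonds to C4 of the substrate: C4-N7 forms and C4-Cl3 breaks.

What stabilizes the charge that reaches the ring? The forecaster reasoned that charge built up at C4 could spread to the two ortho positions and the para ring-fusion carbon and from there onto the pyridine nitrogen. It judged that the second chlorine would help a little and that the neighbouring ether oxygen would be mildly unfavourable.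

And the attacking anion? The forecaster reasoned that the pyrrolide was a rather weak nucleophile because its charge was shared around its ring. It expected the anion to be held to the substrate by ion-dipole contacts and by weak contacts to polarized carbon-hydrogen sites. It reasoned that this binding would be partly given up on reaching the ring. It also assumed that the anion would find no other stabilization in the gas phase. From these points the forecaster concluded with a figure for the barrier.

What about the two bonds? The forecaster reasoned that chloride was a fairly good leaving group and pictured a transition state like a distorted addition adduct. It expected C4-N7 to be well formed there, though longer than a normal single bond to an aryl ring. It expected C4-Cl3 to be clearly stretched beyond its usual length.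

Now you can open the calculation. Both energies and geometries were obtained with OrbMol v2 (a neural network potential). For all that comes next, gas-phase free energy (1 atm, 298 K, low modes treated after Grimme) is meant, counted from the complex of the two partners.

How high is the climb, then? The calculation arrives at a barrier that comes to 19.6 kcal/mol. The blind guess of 23.0 kcal/mol for the barrier lies 3.4 kcal/mol over the calculated value. For the whole step you have a reaction energy of -24.0 kcal/mol between the path's two minima, with the products still together as one complex. Only one starting conformer and arrangement of the partners was followed.

Turn now to the bonds. Charges and Wiberg bond orders come from GFN2-xTB. Take the new bond to nitrogen. The product has C4-N7 at 1.42 Å at the end of the path. The saddle point gives C4-N7 with a bond order of 0.42 at the saddle point, and it shows C4-N7 measuring 1.95 Å at the transition state. The forecast of 1.80 Å for C4-N7 is 0.15 Å shorter than the calculated value.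

What of the bond to chlorine? The reactant has C4-Cl3 at 1.73 Å at the path's reactant end. The saddle point gives C4-Cl3 with a bond order of 0.92 at the saddle, and it shows C4-Cl3 measuring 1.78 Å in the transition state. The guess of 2.10 Å for C4-Cl3 is 0.32 Å longer than the calculated value. The potential stands in for ωB97M-V/def2-TZVPD. The energy of the saddle point was lowered by three tenths of a kcal/mol, to agree with DFT on related steps.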